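Notes to self on what "the barrier" means for this cycloaddition. Start from the drawings. The diene `[CH2:5]=[CH:7][CH:8]=[CH2:1]` is a bare chain of four carbons, C5, C7, C8 and C1, with only hydrogens on it. The partner `C=CC(=O)[CH:6]=[CH2:4]` has a carbonyl group flanked by two vinyl groups. One of them, C6 and C4, reacts, and C6 is the carbon attached to the carbonyl carbon. The other vinyl group appears unchanged in the product `C=CC(=O)[C@H:6]1[CH2:1][CH:8]=[CH:7][CH2:5][CH2:4]1`. The bonds C5-C4 and C1-C6 form. C7-C8 rises to a double bond. C5-C7 drops to a single bond, C8-C1 drops to a single bond and C4-C6 drops to a single bond. The reacting atoms form a ring of six at the transition state, which is endo, with the carbonyl group s-cis to the reacting double bond beside it.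

From the structures alone, the forecaster reasoned that the carbonyl group on C6 should make this alkene a better partner for the diene than a plain alkene would be. The forecaster thought the second vinyl group would be a spectator to the barrier. For the reaction energy, it reasoned that trading two pi bonds for two sigma bonds should release a lot of energy, and that losing the conjugation between the carbonyl group and the reacting alkene should take some of that back.

Convention before any number: the level is ωB97M-V/def2-TZVP//B3LYP-D3(BJ)/def2-SVP in the gas phase and the energies are given in electronic energy, unless something else is named; a barrier is counted from the separated molecules. The saddle point comes out with a 14.7 kcal/mol barrier in electronic energy above the separated molecules at ωB97M-V/def2-TZVP//B3LYP-D3(BJ)/def2-SVP in the gas phase. On the barrier height, the blind forecast of 17.0 kcal/mol for the barrier in electronic energy above the separated molecules at ωB97M-V/def2-TZVP//B3LYP-D3(BJ)/def2-SVP in the gas phase came out 2.3 kcal/mol too high. The product side lies at a -46.8 kcal/mol reaction energy in electronic energy between the separate, relaxed molecules of the two sides at ωB97M-V/def2-TZVP//B3LYP-D3(BJ)/def2-SVP in the gas phase. The blind forecast of -38.0 kcal/mol for the reaction energy in electronic energy between the separate, relaxed molecules of the two sides at ωB97M-V/def2-TZVP//B3LYP-D3(BJ)/def2-SVP in the gas phase came out 8.8 kcal/mol too high.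

Now the same saddle point in other kinds of energy, one at a time. Zero-point energy comes next: going from electronic energy to electronic energy with zero-point energy at B3LYP-D3(BJ)/def2-SVP in the gas phase raises the barrier, counted from the separated molecules, by 2.1 kcal/mol. For the enthalpy, going from electronic energy to enthalpy at B3LYP-D3(BJ)/def2-SVP in the gas phase raises the barrier, counted from the separated molecules, by 1.1 kcal/mol. The step to free energy is the one to remember: going from electronic energy to free energy (harmonic, 1 atm) at B3LYP-D3(BJ)/def2-SVP in the gas phase raises the barrier, counted from the separated molecules, by 14.4 kcal/mol. That leaves a 29.1 kcal/mol barrier in free energy (harmonic, 1 atm) above the separated molecules at ωB97M-V/def2-TZVP//B3LYP-D3(BJ)/def2-SVP in the gas phase. With the other treatment of the low modes I get a 29.5 kcal/mol barrier in free energy (low modes after Grimme, 1 atm) above the separated molecules at ωB97M-V/def2-TZVP//B3LYP-D3(BJ)/def2-SVP in the gas phase.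

Last, the standard state. For dissolved species the usual standard state of a free energy is a fixed unit concentration of each species, where a gas is referred to a fixed unit pressure. Changing the harmonic value over gives a 27.2 kcal/mol barrier in free energy (harmonic, 1 M) above the separated molecules at ωB97M-V/def2-TZVP//B3LYP-D3(BJ)/def2-SVP in the gas phase. The version I will quote for comparison with other notes is a 27.6 kcal/mol barrier in free energy (low modes after Grimme, 1 M) above the separated molecules at ωB97M-V/def2-TZVP//B3LYP-D3(BJ)/def2-SVP in the gas phase.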